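`Cl[C:5]#[N+:1][O-:3].c1coc([CH:7]=[S:2])n1`

What does the group on C7 do to the barrier of this ring-forming addition, and which other quantities change from member to member alongside it?

The one position that varies is C7, the carbon of the carbon-sulfur double bond, and five groups are tried there: oxazol-2-yl, methyl, ethyl, hydrogen and methoxymethyl. The reaction as drawn for the oxazol-2-yl member is `Cl[C:5]#[N+:1][O-:3].c1coc([CH:7]=[S:2])n1>>Cl[C:5]1=[N:1][O:3][C@@H:7](c2ncco2)[S:2]1`. The other partner, `[O-:3][N+:1]#[C:5]Cl`, stays unchanged through all five members: C5 carries the chlorine and is triply bonded to N1, and N1 carries O3. Two bonds form in every member, C5-S2 and O3-C7, and the reacting atoms C5, N1, O3, C7 and S2 form a ring of five atoms at the transition state. S2-C7 drops to a single bond. C5-N1 is drawn as a triple bond in the reactant and as a double bond in the product. The chlorine stays on C5 throughout.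

What differs sits directly on C7, the atom that takes up O3 in the new ring. As drawn, the partners fall into three groups. In `[CH2:7]=[S:2]`, C7 is a methylene end with two hydrogens, and its product `Cl[C:5]1=[N:1][O:3][CH2:7][S:2]1` has no stereocentre. In `C[CH:7]=[S:2]`, `CC[CH:7]=[S:2]` and `COC[CH:7]=[S:2]`, a saturated carbon of an open chain is bonded to C7, and in the methoxymethyl group an oxygen stands one carbon away from C7. In `[S:2]=[CH:7]c1ncco1`, C7 is bonded to a ring of five atoms, at the ring carbon that lies between the ring oxygen and the ring nitrogen.

How high are the barriers? Unless something else is named, an energy here is an electronic energy at ωB97M-V/def2-TZVP on geometries from B3LYP-D3(BJ)/def2-SVP in the gas phase, and a barrier is counted from the separated molecules. In the calculation, the barrier in electronic energy above the separated molecules at ωB97M-V/def2-TZVP//B3LYP-D3(BJ)/def2-SVP in the gas phase for the oxazol-2-yl member, 1.4 kcal/mol, and that for the methyl member, 1.2 kcal/mol, are about the same. Turning to two further groups, the barrier in electronic energy above the separated molecules at ωB97M-V/def2-TZVP//B3LYP-D3(BJ)/def2-SVP in the gas phase for the ethyl member, 1.0 kcal/mol, is higher than that for the hydrogen member, -0.1 kcal/mol. The methoxymethyl group comes with a barrier for the methoxymethyl member of 0.8 kcal/mol in electronic energy above the separated molecules at ωB97M-V/def2-TZVP//B3LYP-D3(BJ)/def2-SVP in the gas phase. Across the members the span is a range of 1.5 kcal/mol between the lowest and the highest value of the barrier in electronic energy above the separated molecules at ωB97M-V/def2-TZVP//B3LYP-D3(BJ)/def2-SVP in the gas phase in the series. Beside it stands a range of 0.9 kcal/mol between the lowest and the highest value of the barrier in electronic energy above the separated molecules at B3LYP-D3(BJ)/def2-SVP in the gas phase in the series.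

Does the reaction energy change from member to member as well? The calculation gives a reaction energy for the oxazol-2-yl member of -53.3 kcal/mol in electronic energy between the separate, relaxed molecules of the two sides at ωB97M-V/def2-TZVP//B3LYP-D3(BJ)/def2-SVP in the gas phase. With the methyl group there is a reaction energy for the methyl member of -57.8 kcal/mol in electronic energy between the separate, relaxed molecules of the two sides at ωB97M-V/def2-TZVP//B3LYP-D3(BJ)/def2-SVP in the gas phase. The ethyl group has a reaction energy for the ethyl member of -58.5 kcal/mol in electronic energy between the separate, relaxed molecules of the two sides at ωB97M-V/def2-TZVP//B3LYP-D3(BJ)/def2-SVP in the gas phase. Hydrogen on C7 comes with a reaction energy for the hydrogen member of -59.0 kcal/mol in electronic energy between the separate, relaxed molecules of the two sides at ωB97M-V/def2-TZVP//B3LYP-D3(BJ)/def2-SVP in the gas phase. The methoxymethyl group carries a reaction energy for the methoxymethyl member of -58.8 kcal/mol in electronic energy between the separate, relaxed molecules of the two sides at ωB97M-V/def2-TZVP//B3LYP-D3(BJ)/def2-SVP in the gas phase.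

Where on the path do these saddle points stand? Charges are IAO charges and bond orders are Wiberg bond orders in the IAO basis, at B3LYP-D3(BJ)/def2-SVP. The transition state is early in all five members.

How far have the two new bonds come in each member? C5-S2 and O3-C7 are about equally far along at the transition state of the hydrogen member, and C5-S2 and O3-C7 are about equally far along at the transition state of the ethyl member. For the three remaining groups the figures stand side by side. C5-S2 stands at 22% of its change in bond order at the transition state of the oxazol-2-yl member, and O3-C7 stands at 14% of its change in bond order. C5-S2 stands at 19% of its change in bond order at the transition state of the methyl member, and O3-C7 stands at 17% of its change in bond order. C5-S2 stands at 19% of its change in bond order at the transition state of the methoxymethyl member, and O3-C7 stands at 16% of its change in bond order.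

How far apart are O3 and C7 at the saddle point? The optimised structures have O3-C7 at 2.57 Å at the transition state of the oxazol-2-yl member, O3-C7 at 2.43 Å at the transition state of the methyl member and O3-C7 at 2.47 Å at the transition state of the ethyl member. The two remaining members have O3-C7 at 2.40 Å at the transition state of the hydrogen member and O3-C7 at 2.46 Å at the transition state of the methoxymethyl member.

What charge does the sulfur atom S2, the partner of C5 in the other new bond, carry in each member? Set out member by member, in rising order of the charge on S2 at the transition state: the ethyl member, -0.06 e, and the methoxymethyl member, -0.06 e, and the methyl member, -0.06 e, about the same; the hydrogen member, -0.03 e; the oxazol-2-yl member, 0.02 e.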